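`C[C@H:7]1[C:1](=[O:5])[CH2:4][CH:2]=[C:3]1c1ccccc1F>>C/[CH:7]=[C:3](\c1ccccc1F)[CH:2]=[CH2:4].[C-:1]#[O+:5]`

`C[C@H:7]1[C:1](=[O:5])[CH2:4][CH:2]=[C:3]1Br>>C/[CH:7]=[C:3](\Br)[CH:2]=[CH2:4].[C-:1]#[O+:5]`

As drawn, from left to right, either reaction is a cheletropic loss of carbon monoxide from a cyclic ketone to a diene.

Both reactions start from a five-membered carbon ring with the same labelled atoms. C1 is the ketone carbon and carries O5, and C4 is a methylene carbon. C7 bears a methyl group and one hydrogen, which makes it a stereocentre. C2 and C3 are joined by the ring's double bond, and C3 is also bonded to C7. In the 2-fluorophenyl member and the bromo member alike, C7-C1 and C4-C1 break, and C1 departs with O5 as carbon monoxide, drawn with a triple bond between the two atoms. In the four-carbon chain left behind, C7-C3 rises to a double bond, C2-C4 rises to a double bond and C3-C2 drops to a single bond. The one group that is changed sits on C3: a 2-fluorophenyl group, with its fluorine on the ring position next to the point of attachment, in the 2-fluorophenyl member, and a bromine atom in the bromo member. C3 belongs to neither breaking bond; it stands next to C7, an atom of one of them. The organic product of each reaction is an open-chain diene with the changed group on inner carbon C3.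

A gap is called only where it is larger than 1.0 kcal/mol; every barrier below is computed at B3LYP-D3(BJ)/def2-SVP in the gas phase; both kinds of energy rest on the geometries computed at B3LYP-D3(BJ)/def2-SVP, and the harmonic frequencies are computed there too; a barrier means, for both members, the height above the reactant at its lowest located minimum; a free energy here means 298.15 K and an ideal gas at 1 atm for every molecule.

In electronic energy one finds a barrier of 52.9 kcal/mol for the 2-fluorophenyl member and of 51.8 kcal/mol for the bromo member; the bromo member's is the lower by 1.1 kcal/mol.

In free energy, the 2-fluorophenyl member has a barrier of 49.9 kcal/mol and the bromo member one of 48.6 kcal/mol, a gap of 1.3 kcal/mol with the bromo member as the lower.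

Between electronic energy and free energy the two barriers move by -3.0 kcal/mol (the 2-fluorophenyl member) and -3.2 kcal/mol (the bromo member); the gap, the bromo member's barrier less the 2-fluorophenyl member's, goes from -1.1 kcal/mol to -1.3 kcal/mol: a move of 0.2 kcal/mol.

Taking the counted pairs of the class together, 320 pairs of 264 reactions, the same change of the kind of energy moves a barrier by 3.0 kcal/mol in the median and a pair's gap by 0.3 kcal/mol, sizes without sign; eight of ten gaps move by 0.8 kcal/mol or less; among the 131 pairs with a called gap in electronic energy the order is the same in free energy for 111, the other way round for none and too close to call for 20; this pair is one of those counted.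

With a further pair of the class in view, the gap in electronic energy stands for the gap in free energy, give or take 0.8 kcal/mol in eight cases of ten; a single barrier is another matter: its median move, 3.0 kcal/mol, is at least twice the gap's, 0.3 kcal/mol; the 0.8 kcal/mol comes from the spread of the gaps' moves and says nothing of the error of the harmonic treatment.

This pair's own move of the gap, 0.2 kcal/mol, lies within the 0.8 kcal/mol that covers eight cases of ten; the order of the two holds, with the bromo member the lower in electronic energy as in free energy.

How often such an estimate holds was counted on some computed cases of the class; for further cases it may hold less often.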